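A: One look at `[H]/[N:2]=[N:5]\[C:3](=C)[C:9](C)=O>>C=[C:3]=[N:5][NH:2][C:9](C)=O` was all the forecaster had. The forecaster thought of an acetyl group migrating across the carbon-nitrogen-nitrogen backbone.

B: What do the drawings themselves fix?

A: On the left of the arrow, C9, the carbonyl carbon, is bonded to C3. On the right it is bonded to N2, and the hydrogen stays on N2. So C9-C3 breaks and C9-N2 forms, while C3-N5 rises to a double bond and N5-N2 drops to a single bond. C3 ends up as the middle carbon of a cumulated chain, with its methylene end still attached.

B: How did the forecaster picture the transition state?

A: The forecaster pictured a tight four-membered ring of C9, C3, N5 and N2, with C9 bridging the two ends. It reasoned that the lone pair on N2 could attack the carbonyl carbon while the bond to C3 loosened.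

B: And where on the path would that ring stand?

A: The forecaster judged the step exothermic overall. It reasoned that amide stabilization at N2 should outweigh the cost of the cumulated chain. That should pull the transition state toward the reactant side, but the forecaster argued that two partial bonds of similar strength would keep it central.

B: What about those two partial bonds?

A: The forecaster expected both to be modestly stretched in so tight a transfer. It expected C9-N2 to be slightly shorter than C9-C3 on account of the smaller nitrogen and an early engagement of its lone pair.

B: And the height of the barrier?

A: The forecaster expected a barrier typical of a concerted acyl shift through a four-membered ring. It reasoned that carbonyl participation would bring that barrier below the one for a plain alkyl shift.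

B: Now the calculation. On what footing do its energies stand?

A: On this footing: what follows is electronic energy at ωB97M-V/def2-TZVP on geometries from B3LYP-D3(BJ)/def2-SVP in the gas phase wherever nothing else is named, with each barrier counted from the minimum at the reactant end of the path. The step has to pass a 77.9 kcal/mol barrier in electronic energy above the minimum at the reactant end of the path at ωB97M-V/def2-TZVP//B3LYP-D3(BJ)/def2-SVP in the gas phase. The blind forecast of 32.0 kcal/mol for the barrier in electronic energy above the minimum at the reactant end of the path at ωB97M-V/def2-TZVP//B3LYP-D3(BJ)/def2-SVP in the gas phase was 45.9 kcal/mol too low.

B: What separates the two ends of the path?

A: The calculation arrives at a reaction energy in electronic energy between the minima at the two ends of the path at ωB97M-V/def2-TZVP//B3LYP-D3(BJ)/def2-SVP in the gas phase that comes to -10.6 kcal/mol.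

B: How does the path run?

A: The path runs in one stage, through a transition state with a single imaginary frequency of 908i cm-1. In that motion, C9-N2 makes up 51% of the stretching of the two forming and breaking bonds in the imaginary mode, and C9-C3 makes up 49% of the stretching of the two forming and breaking bonds in the imaginary mode.

B: What are the distances around C9?

A: Take the carbon-carbon bond, where the optimised structures show a C9-C3 distance of 1.51 Å at the reactant end of the path and a C9-C3 distance of 2.15 Å at the transition state. The forecast of 2.02 Å for C9-C3 was 0.13 Å too short, which counts as a hit. For the carbon-nitrogen bond the calculation has a C9-N2 distance of 1.39 Å at the product end of the path and a C9-N2 distance of 2.15 Å at the transition state. The forecast of 1.92 Å for C9-N2 was 0.23 Å too short.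

B: How far has each bond come by then?

A: A word on the terms: the charges are IAO charges and the bond orders are of Wiberg's kind, in the IAO basis, at B3LYP-D3(BJ)/def2-SVP. The pair on C9 shows C9-N2 with a bond order of 0.30 at the transition state and C9-C3 with a bond order of 0.28. Along the backbone the calculation has C3-N5 with a bond order of 1.57 and N5-N2 with a bond order of 1.29. C9-N2 has made 26% of its change in bond order, and C9-C3 has made 73% of its change in bond order.

B: Does charge move on the two atoms joined by the new bond?

A: N2 carries a charge of -0.21 e on N2 at the reactant end of the path and a charge of -0.44 e on N2 at the transition state. C9 carries a charge of 0.37 e on C9 at the reactant end of the path and a charge of 0.46 e on C9 at the transition state.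

B: And the sequence of the two bonds?

A: Along the path C9-C3 changes before C9-N2, and at the transition state, C9-N2 is less advanced than C9-C3. The two forming and breaking bonds have made 49% of their change in bond order on average at the transition state. As for the position of the transition state on the path, the blind forecast that the transition state would be central holds: the saddle point is central.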